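`C[Si](C)(C)O[C:4]1=[C:2](C)[CH2:1][S@@:5](=O)[O:3][CH2:7]1`

Structures first, for my own later use. Both rings are six-membered: C1 is bonded to S5, S5 to O3, O3 to C7, C7 to C4, C4 doubly to C2, and C2 back to C1. S5 also carries a second oxygen, and C2 carries a methyl group. C4 carries the group that varies. In one member it is trimethylsiloxy: `C[Si](C)(C)O[C:4]1=[C:2](C)[CH2:1][S@@:5](=O)[O:3][CH2:7]1>>C[Si](C)(C)O[C:4]([C:2](C)=[CH2:1])=[CH2:7].O=[S:5]=[O:3]`. In the other it is 3-nitrophenyl: `C[C:2]1=[C:4](c2cccc([N+](=O)[O-])c2)[CH2:7][O:3][S@:5](=O)[CH2:1]1>>C[C:2]([C:4](c1cccc([N+](=O)[O-])c1)=[CH2:7])=[CH2:1].O=[S:5]=[O:3]`.

Reading the two sides: C1-S5 and C7-O3 break, sulfur dioxide leaves, and a diene remains. C1-C2 rises to a double bond, C4-C7 rises to a double bond, O3-S5 rises to a double bond, and C2-C4 drops to a single bond. C4 itself belongs to neither breaking bond. It stands next to C7, one end of C7-O3, with C2 between it and C1.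

From the structures the forecaster expected positive charge to grow at C7 as the carbon-oxygen bond lengthened. The forecaster mistakenly reasoned that the oxygen lone pair of the trimethylsiloxy group would help disperse that charge; in fact the group sits on C4, the middle carbon of the allyl unit, where it cannot share a charge at C7 by resonance. The forecaster judged that the 3-nitrophenyl group would drain density from the alkene and support that charge less well. The forecaster concluded that the trimethylsiloxy member would have the lower barrier, and it guessed a definite gap between the two.

Energies are given in electronic energy at ωB97M-V/def2-TZVP//B3LYP-D3(BJ)/def2-SVP in the gas phase, unless something else is named, and a barrier is counted from the reactant at its lowest located minimum. The blind forecast that the trimethylsiloxy member would have the lower barrier does not hold: the barrier in electronic energy above the reactant at its lowest located minimum at ωB97M-V/def2-TZVP//B3LYP-D3(BJ)/def2-SVP in the gas phase for the 3-nitrophenyl member, 22.7 kcal/mol, is lower than that for the trimethylsiloxy member, 24.0 kcal/mol. On the size of the gap, the blind forecast of 3.0 kcal/mol for the gap by which the trimethylsiloxy member would lie below the other, both barriers taken in electronic energy above the reactant at its lowest located minimum at ωB97M-V/def2-TZVP//B3LYP-D3(BJ)/def2-SVP in the gas phase, came out 4.3 kcal/mol too large. Stated directly between the members, the barrier in electronic energy above the reactant at its lowest located minimum at ωB97M-V/def2-TZVP//B3LYP-D3(BJ)/def2-SVP in the gas phase of the trimethylsiloxy member lies 1.3 kcal/mol above that of the 3-nitrophenyl member.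

Now the transition states. By bond order is meant the Wiberg bond order in the IAO basis, at B3LYP-D3(BJ)/def2-SVP. Each one is endo, and its reacting atoms form a ring of six. Next to ask about is C7-O3, the breaking bond at the atom beside C4, then C1-S5. The two members are about the same in the C1-S5 distance, the C7-O3 distance, the mean share of their change in bond order that the two breaking bonds have made and the synchronicity, all at the transition state. Placed along the path, the transition state is central in both members.

As for where the step ends, the reaction energy in electronic energy between the separate, relaxed molecules of the two sides at ωB97M-V/def2-TZVP//B3LYP-D3(BJ)/def2-SVP in the gas phase for the 3-nitrophenyl member, 10.0 kcal/mol, and that for the trimethylsiloxy member, 10.0 kcal/mol, are about the same. For the geometry's own method, the barrier in electronic energy above the reactant at its lowest located minimum at B3LYP-D3(BJ)/def2-SVP in the gas phase for the 3-nitrophenyl member, 17.6 kcal/mol, and that for the trimethylsiloxy member, 18.0 kcal/mol, are about the same.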